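Let us put on the board what the forecaster could see, and what not. It had the two drawn molecules, the product, the list of bonds that change, the method and the medium. It had no energy, no distance and no bond order from the calculation. To fix the names, partner A is `[CH2:6]=[CH:8]/[CH:7]=[CH:2]/[N+](=O)[O-]`, which bears C2, C6, C7 and C8, and partner B is `CO/[CH:1]=[CH:5]/C#N`, which bears C1 and C5. In partner A the nitro group stands on C2, and the chain runs from C2 through C7 and C8 to the methylene end C6. In partner B the methoxy group stands on C1 and the cyano group on C5. The product `CO[C@H:1]1[CH2:6][CH:8]=[CH:7][C@H:2]([N+](=O)[O-])[C@@H:5]1C#N` is a six-membered ring. C6-C1 and C2-C5 are the two new bonds. C8-C7 rises to a double bond. C6-C8, C7-C2 and C1-C5 each drop to a single bond. At the transition state the reacting atoms form a ring of six atoms, in the endo arrangement.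

Now the reasoning from the structures alone. The forecaster reasoned that the nitro group drains density from the four-carbon chain and that the chain should therefore be a poor donor. It reasoned that the methoxy group pushes density toward C5, and that the cyano group pulls density away from C1. The forecaster judged C6 to be the most electrophilic carbon of the chain, so it expected the contact of C6 with the methoxy-bearing C1 to be short. For the other contact the forecaster thought that the nitro-bearing C2 and the cyano-bearing C5 would make the weaker electronic match, so that distance was expected to be long. On the barrier, the forecaster assumed that the electronic part would be small, and that bringing two molecules into one ordered ring-forming geometry would add an entropic cost on top. For the look of the saddle point the forecaster pictured one contact advanced and the other not, and it concluded that the geometry as a whole should sit partway between reactants and product, that is, central.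

We turn to the calculation and begin with the geometry. On the side of the methylene end, the optimised saddle point has a C6-C1 distance of 2.12 Å at the transition state. On that distance, the forecast of 2.10 Å for C6-C1 was 0.02 Å too short, which counts as a hit. At the product end this contact has become a C6-C1 distance of 1.53 Å at the product end of the path. On the side that carries the nitro and cyano groups we find a C2-C5 distance of 2.22 Å at the transition state. The forecast of 2.50 Å for C2-C5 was 0.28 Å too long.

Next we ask how far the bonding has come at that geometry, and for this we need a convention: bond orders are Wiberg bond orders in the IAO basis and charges are IAO charges, at B3LYP-D3(BJ)/def2-SVP. The two contacts appear as C6-C1 with a bond order of 0.44 at the transition state and C2-C5 with a bond order of 0.36. Put as progress, on average the two forming bonds stand at 41% of their change in bond order. The calculation also assigns a synchronicity of 0.91 at the transition state, and the path has a single stage. Regarding the position of the saddle point along the way, the blind forecast that the transition state would be central holds: the transition state is central.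

What remains is the height. A word on bookkeeping before any energy goes on the board: barriers are counted from the separated molecules; unless something else is named they are given in free energy (low modes after Grimme, 1 M), in the gas phase, at ωB97M-V/def2-TZVP//B3LYP-D3(BJ)/def2-SVP. We can take the electronic climb apart into what each partner pays and what the pair gets back: the 26.0 kcal/mol of electronic energy to distort partner A, the 14.5 kcal/mol of electronic energy to distort partner B and the electronic interaction energy of -19.9 kcal/mol between them add up to the barrier of 20.6 kcal/mol in electronic energy above the separated molecules at B3LYP-D3(BJ)/def2-SVP in the gas phase. Between the two costs, the electronic distortion energy of partner A at B3LYP-D3(BJ)/def2-SVP in the gas phase, 26.0 kcal/mol, is larger than that of partner B, 14.5 kcal/mol. The charge that passes between the molecules is written next to it: partner A has taken up 0.04 e of charge at the transition state. The ring, once closed, comes with a reaction energy in free energy (low modes after Grimme, 1 M) between the separate, relaxed molecules of the two sides at ωB97M-V/def2-TZVP//B3LYP-D3(BJ)/def2-SVP in the gas phase that comes to -21.8 kcal/mol. For the climb itself the computed result is a barrier of 40.7 kcal/mol in free energy (low modes after Grimme, 1 M) above the separated molecules at ωB97M-V/def2-TZVP//B3LYP-D3(BJ)/def2-SVP in the gas phase. Against this number, the blind forecast of 31.0 kcal/mol for the barrier in free energy (low modes after Grimme, 1 M) above the separated molecules at ωB97M-V/def2-TZVP//B3LYP-D3(BJ)/def2-SVP in the gas phase was 9.7 kcal/mol too low.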